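`C/[N:2]=[N+:1](\C)[N-:4]c1ccc(F)cc1.Cl[C:9]#[CH:7]`

The first thought of a forecaster on seeing the two structures would go to the formal negative charge on N4. The step as drawn is `C/[N:2]=[N+:1](\C)[N-:4]c1ccc(F)cc1.Cl[C:9]#[CH:7]>>C[N:2]1[N:1](C)[N:4](c2ccc(F)cc2)[CH:7]=[C:9]1Cl`. As drawn, from left to right, this step is a 1,3-dipolar cycloaddition of an azimine to an alkyne. Partner A is `C/[N:2]=[N+:1](\C)[N-:4]c1ccc(F)cc1`, which bears N1, N2 and N4, and partner B is `[CH:7]#[C:9]Cl`, which bears C7 and C9.

The three nitrogens of partner A form a chain with N1 in the middle. N1 carries a methyl group and the formal positive charge. N2 carries the second methyl group and is joined to N1 by a double bond. N4 is joined to N1 by a single bond and carries the fluorophenyl ring, with the fluorine para to N4. In partner B the chlorine stands on C9 and the hydrogen on C7, with a triple bond between the two carbons. Two bonds form, N2-C9 and N4-C7. They close a five-membered ring made of N1, N2, N4, C7 and C9. In the drawing, N2-N1 drops to a single bond and C9-C7 drops to a double bond.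

The forecaster reasoned that N4 should be the nucleophilic end of the dipole because it bears the formal negative charge. It thought that the fluorophenyl ring would delocalize that charge only moderately. The forecaster argued that the chlorine on C9 should polarize the triple bond and leave C7 the more electrophilic carbon. The forecaster judged that the methyl group on N2 and the chlorine on C9 would delay the contact between N2 and C9. The forecaster concluded that N4-C7 should be the tighter contact at the transition state and that N2-C9 should be noticeably longer. The forecaster thought that an azimine should be a fairly high-lying dipole and that the frontier gap with this alkyne should be moderate. It expected some penalty for the loss of planarity in the dipole and of conjugation with the aryl ring. The forecaster pictured forming bonds still above their final lengths and pyramidalization already under way. It concluded that the transition state should be central.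

The calculation locates a saddle point with a single imaginary frequency of 423i cm-1, and the path runs in one stage. At this structure the reacting atoms form a ring of five atoms. The two forming bonds share the motion of that mode. N2-C9 makes up 56% of the stretching of the two forming bonds in the imaginary mode, and N4-C7 makes up 44% of the stretching of the two forming bonds in the imaginary mode.

Distances are the next question, beginning at the chlorine-bearing carbon. The optimised geometry has N2-C9 measuring 2.08 Å at the transition state and N2-C9 measuring 1.40 Å at the product end of the path. The blind forecast of 2.40 Å for N2-C9 at the transition state came out 0.32 Å too long. At C7 the same structure has N4-C7 measuring 2.24 Å and N4-C7 measuring 1.44 Å at the product end of the path. The blind forecast of 2.15 Å for N4-C7 at the transition state came out 0.09 Å too short, which counts as a hit. N2-C9 at the transition state, 2.08 Å, is shorter than N4-C7, 2.24 Å. The blind forecast that N4-C7 would be the tighter contact does not hold.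

The height of this structure is the next thing to settle. Unless something else is named, an energy here is an electronic energy at ωB97M-V/def2-TZVP on geometries from B3LYP-D3(BJ)/def2-SVP in the gas phase, and a barrier is counted from the complex of the two partners. With the separated molecules as the zero, the calculation reports a barrier of 11.8 kcal/mol in electronic energy above the separated molecules at B3LYP-D3(BJ)/def2-SVP in the gas phase. The same saddle point carries a barrier of 20.2 kcal/mol in electronic energy above the complex of the two partners at ωB97M-V/def2-TZVP//B3LYP-D3(BJ)/def2-SVP in the gas phase. The blind forecast of 18.0 kcal/mol for the barrier in electronic energy above the complex of the two partners at ωB97M-V/def2-TZVP//B3LYP-D3(BJ)/def2-SVP in the gas phase came out 2.2 kcal/mol too low.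

Bending each partner into its saddle-point shape has a price, and the electronic distortion energy of partner A at B3LYP-D3(BJ)/def2-SVP in the gas phase, 13.6 kcal/mol, and that of partner B, 14.0 kcal/mol, are about the same. Against those costs stands an electronic interaction energy of -15.7 kcal/mol between the two distorted partners at the transition state at B3LYP-D3(BJ)/def2-SVP in the gas phase. The closed ring lies at the end of the path, with a reaction energy in electronic energy between the minima at the two ends of the path at ωB97M-V/def2-TZVP//B3LYP-D3(BJ)/def2-SVP in the gas phase that comes to -50.3 kcal/mol.

What remains is the electronic makeup of the saddle point. Charges are IAO charges and bond orders are Wiberg bond orders in the IAO basis, at B3LYP-D3(BJ)/def2-SVP. Across the two partners, partner A has given up 0.10 e of charge at the transition state, and partner B has taken up 0.10 e of charge at the transition state. In the dipole and the alkyne, the structure shows a bond order of 1.28 for N2-N1 at the transition state, a bond order of 1.29 for N1-N4 and a bond order of 2.44 for C9-C7. The forming bonds stand at a bond order of 0.37 for N2-C9 and a bond order of 0.29 for N4-C7. How far have these two come? N2-C9 has covered 33% of the way to its product bond order, and N4-C7 has covered 29% of the way to its product bond order. At the transition state, N2-C9 and N4-C7 are about equally far along. The two forming bonds have made 31% of their change in bond order on average at the transition state. The blind forecast that the transition state would be central does not hold: this is an early transition state.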